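`N[C:1](N)=[C:5](O)[N:3]=[CH2:7]`

One bond has to be made: C1-C7 forms, joining the carbon that bears the two amino groups to the terminal methylene carbon. No bond breaks outright. In the drawn structures C5-C1 drops to a single bond, C5-N3 rises to a double bond, and C7-N3 drops to a single bond.

What do the two ends of the step look like? The reactant is the open chain `N[C:1](N)=[C:5](O)[N:3]=[CH2:7]`, in which C1 is joined to C5, C5 to N3, and N3 to C7. The product is `N[C:1]1(N)[CH2:7][N:3]=[C:5]1O`. C5 keeps its hydroxyl group throughout, and C1 keeps both amino groups.

What shape does the saddle point take? The reacting atoms C1, C5, N3 and C7 form a ring of four atoms there.

How high is the climb to that ring, and how is it counted? Here barriers are counted from the minimum at the reactant end of the path; unless something else is named they are given in electronic energy, in the gas phase, at B3LYP-D3(BJ)/def2-SVP. For the closure the calculation gives a barrier of 37.9 kcal/mol in electronic energy above the minimum at the reactant end of the path at B3LYP-D3(BJ)/def2-SVP in the gas phase. Where does the product end lie? The same calculation gives a reaction energy of 5.0 kcal/mol in electronic energy between the minima at the two ends of the path at B3LYP-D3(BJ)/def2-SVP in the gas phase.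

The saddle point and the minima on both sides keep these geometries from here on, and every further level is a single point on them. How much do the two numbers move when the functional and the basis set are exchanged?

Take the Minnesota functional to begin with. The calculation gives a barrier of 36.8 kcal/mol in electronic energy above the minimum at the reactant end of the path at M06-2X/def2-TZVP//B3LYP-D3(BJ)/def2-SVP in the gas phase. Against the level of the geometries, going from B3LYP-D3(BJ)/def2-SVP to M06-2X/def2-TZVP//B3LYP-D3(BJ)/def2-SVP, in electronic energy in the gas phase, lowers the barrier, counted from the minimum at the reactant end of the path, by 1.1 kcal/mol. For the two ends of the path it gives a reaction energy of -1.0 kcal/mol in electronic energy between the minima at the two ends of the path at M06-2X/def2-TZVP//B3LYP-D3(BJ)/def2-SVP in the gas phase.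

Then comes the range-separated functional with the same basis set. What does it make of the two ends? The calculation gives a reaction energy of -4.6 kcal/mol in electronic energy between the minima at the two ends of the path at ωB97M-V/def2-TZVP//B3LYP-D3(BJ)/def2-SVP in the gas phase. And what of the climb? It gives a barrier of 34.4 kcal/mol in electronic energy above the minimum at the reactant end of the path at ωB97M-V/def2-TZVP//B3LYP-D3(BJ)/def2-SVP in the gas phase. Set against the level of the geometries, going from B3LYP-D3(BJ)/def2-SVP to ωB97M-V/def2-TZVP//B3LYP-D3(BJ)/def2-SVP, in electronic energy in the gas phase, lowers the barrier, counted from the minimum at the reactant end of the path, by 3.5 kcal/mol.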